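`CC[C@H](C)[C@@H](O)[C:2]([C@H]1C2=COC(C)=CC2=CC(=O)[C@@]1(C)O)=[O:1].[MnH:4]<-1<-2(<-[P:7](CC[NH:6]1CC[P:5]2(C)C)(C)C)(<-[C-]#[O+])<-[C-]#[O+]`

The carbon skeleton of the organic partner stays the same on both sides of the step: C2 keeps O1, the side chain that carries a hydroxyl group and ends in a branched butyl group, and the fused ring system. That ring system holds a ring oxygen, a second ketone and a tertiary alcohol, and none of these groups takes part. The step reads as follows: `CC[C@H](C)[C@@H](O)[C:2]([C@H]1C2=COC(C)=CC2=CC(=O)[C@@]1(C)O)=[O:1].[MnH:4]<-1<-2(<-[P:7](CC[NH:6]1CC[P:5]2(C)C)(C)C)(<-[C-]#[O+])<-[C-]#[O+]>>CC[C@H](C)[C@@H](O)[C@@H:2]([C@H]1C2=COC(C)=CC2=CC(=O)[C@@]1(C)O)[O-:1].[Mn+:4]<-1<-2(<-[P:5](CC[NH:6]1CC[P:7]2(C)C)(C)C)(<-[C-]#[O+])<-[C-]#[O+]`. What happens here is the shift of a hydride from a pincer complex of manganese to a carbonyl group, as far as the ion pair. Which bonds change? By the drawing, C2-H4 forms while Mn4-H4 breaks. The neural network potential OrbMol v2 supplied the geometries and energies. What sits on the metal? In the reactant form Mn4 holds the hydride H4, and N6 of the pincer holds H6. The ligands on Mn4 at the start include two carbon monoxide ligands and an amine pincer with two dimethylphosphino arms. Arrows in the drawing mark ligands that give both electrons of the bond. This is one step of the cycle, from a complex treated as already formed. At the start the two drawn molecules lie together as one complex.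

The forecaster was given the drawing, the kind of step, the method and a note on the starting form, and no number. The forecaster judged H4 quite hydridic, as the phosphine arms with their methyl groups and the amine make the metal very rich in electrons and the carbon monoxide ligands offset this only in part. It reasoned that the hydroxyl-bearing carbon next to C2 helped by pulling electrons inductively, while the branched side chain and the substituted ring carbon hindered approach, and it expected some strain as C2 pyramidalised. It judged charge separation in the gas phase the main cost, with the metal fragment turning into a cation with an open site and O1 into an alkoxide. It reasoned that a strong hydrogen bond from H6 and a second donation from the neighbouring hydroxyl group reduced that cost and held the ion pair together by electrostatics, leaving the step uphill by a limited amount. It expected the transition state not far above the product form, as collapse of the ion pair added little further barrier and the early stage was mostly reorganisation and loss of the metal-hydride bond. Because the step ran uphill, it also expected a somewhat late transition state, with Mn4-H4 well stretched and C2-H4 drawn in yet still longer than a finished bond.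

What energies does the calculation give? OrbMol v2 was fitted to ωB97M-V/def2-TZVPD; a small network trained at this level on like steps corrected its electronic energies. The complex was taken as a singlet at all three points. Barriers are counted from the starting minimum, in gas-phase electronic energy. The step demands a climb of 14.2 kcal/mol to the saddle point. Just one starting arrangement and conformer of the partners was followed. The guess for the barrier, 14.0 kcal/mol, came out 0.2 kcal/mol too low. Counted from the start, the final form is 12.6 kcal/mol higher. The guess for the end minus the start, 7.0 kcal/mol, turned out 5.6 kcal/mol too low. The product form then faces a return barrier of 1.6 kcal/mol. One barrier of the step, forward or back, is near the method's error. The electronic energies hold no zero-point energy, and a hydrogen moves in this step.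

How far has H4 travelled at the saddle point? At the saddle point C2-H4 stands at 1.55 Å. For C2-H4 at the transition state the guess came to 1.58 Å, 0.03 Å too long. Mn4-H4 is 1.73 Å in the transition state. The guess of 1.77 Å for Mn4-H4 in the transition structure lay 0.04 Å too long. The pincer and the carbonyl group give the remaining distances. O1···H6 reads 1.88 Å in the transition state, and N6-H6 is 1.03 Å in the transition structure. O1-C2 measures 1.26 Å at the transition state. At the saddle point Mn4-N6 comes to 2.15 Å. Mn4-P7 measures 2.27 Å at the transition state, and Mn4-P5 measures 2.26 Å in the transition state. No bond lengths are given for the start and the end, as too few were checked. Though it is not drawn, at the end H4 is still held by Mn4 as well. H6 stays on N6, and at the end it holds O1 in an ion pair, and its own move was not followed.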